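Student: In `CC1=[C:2](C(F)(F)F)[C@H:5]2[N:9]=[N:4][C@:3]1(C)[N:1]=[N:6]2>>Cc1[c:3](C)[n:4][n:9][cH:5][c:2]1C(F)(F)F.[N:6]#[N:1]`, which bonds change, and what are the molecules on each side?

Tutor: C3-N1 and N6-C5 are the two bonds that have to break, and the drawing has no bond to make between atoms that start apart. As drawn, from left to right, this step is a retro-Diels-Alder loss of dinitrogen from the bicyclic adduct of an azine and an alkyne. The reactant, `CC1=[C:2](C(F)(F)F)[C@H:5]2[N:9]=[N:4][C@:3]1(C)[N:1]=[N:6]2`, is a single molecule with bridgeheads C3 and C5. Three bridges of two atoms each join them: N1 with N6, N4 with N9, and C2 with the methyl-bearing ring carbon, each bridge drawn with a double bond. C3 carries a methyl group, C5 carries a hydrogen, and C2 carries the trifluoromethyl group. The product side holds two molecules. One is the pyridazine `C[c:3]1[n:4][n:9][cH:5][c:2](C(F)(F)F)c1C`, a six-membered ring of C3, N4, N9, C5, C2 and the methyl-bearing carbon. The other is dinitrogen, `[N:6]#[N:1]`, made of N1 and N6, where N1-N6 rises to a triple bond. Within the ring, C3-N4, C5-N9 and C5-C2, drawn single in the reactant, gain double-bond character, and N9-N4, drawn double there, gives up part of its own.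

For both reaction energies the reactant side's energy is taken off the product side's: a difference between the separate, relaxed molecules of the two sides; a single level serves throughout, B3LYP-D3(BJ)/def2-SVP in the gas phase, for geometries and harmonic frequencies too; in this class one molecule becomes two. The electronic reaction energy of this step, -58.1 kcal/mol, becomes -60.3 kcal/mol with zero-point energy: the correction amounts to -2.2 kcal/mol. The correction is a change in zero-point energy, the energy that every vibration keeps even at absolute zero: where one molecule splits, some of its vibrations turn into translation and rotation of the two parts, which takes from the product side's zero-point energy. For the 8,900 computed steps of whatever class in which one molecule becomes two, the largest with 27 non-hydrogen atoms, the middle one of the corrections is -3.7 kcal/mol; four in five stay between -5.0 kcal/mol and -2.4 kcal/mol; for any such step of a class not counted here the rule by the count of molecules says: take 3.7 kcal/mol off its electronic reaction energy; margin 1.3 kcal/mol. Counting this class alone, 54 steps give a median correction of -2.4 kcal/mol, four in five between -2.5 kcal/mol and -2.2 kcal/mol; this step lies at the upper end of that range. The class's own rule puts the reaction energy with zero-point energy of a further step of the class at its electronic reaction energy less 2.4 kcal/mol, margin 0.2 kcal/mol (how far that range reaches from its median: at least four in five of the counted steps stay within that margin); what the margin covers is the correction's spread, not the error of a reaction energy. Here the rule by the count of molecules yields -61.8 kcal/mol and the calculation -60.3 kcal/mol: a gap of 1.5 kcal/mol, outside that rule's margin of 1.3 kcal/mol. By the class's rule the estimate is -58.1 kcal/mol less 2.4 kcal/mol, or -60.5 kcal/mol: a gap of 0.2 kcal/mol to the computed -60.3 kcal/mol, inside that rule's margin of 0.2 kcal/mol; on this step the class's rule is the closer of the two.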